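`C[C:5]#[N+:6][S-:1].C[C:8](C)=[CH:2]OC(F)(F)F>>C[C:5]1=[N:6][S:1][C@H:2](OC(F)(F)F)[C:8]1(C)C`

`C[C:5]#[N+:6][S-:1].C[C:8](C)=[CH:2]CC#N>>C[C:5]1=[N:6][S:1][C@H:2](CC#N)[C:8]1(C)C`

Each of the two reactions drawn here, read from left to right, is a 1,3-dipolar cycloaddition of a nitrile sulfide to an alkene.

Same in both: the nitrile sulfide, and the two methyl groups on the alkene. The nitrile sulfide has a methyl group on C5, a triple bond from C5 to N6, the formal plus charge on N6 and the formal minus charge on the terminal atom, S1. The alkene has its double bond between C8 and C2; C8 carries the two methyl groups, and C2 carries one hydrogen.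

Two bonds form in each reaction: C5-C8 and S1-C2. No bond breaks as drawn. C8-C2 drops to a single bond, and C5-N6 is drawn triple on the left and double on the right.

The one changed group sits directly on C2, a reacting atom that gains a bond. In the trifluoromethoxy member, C2 carries an oxygen, and that oxygen carries a carbon with three fluorines. In the cyanomethyl member, C2 carries a methylene carbon, and that carbon carries a cyano group.

Each product is a neutral five-membered ring running S1, C2, C8, C5, N6. C5 keeps its methyl group, C8 keeps two, and C2 is a stereocentre bearing hydrogen and the changed group.

Both members' barriers are counted from the separated molecules; two barriers that lie 1.0 kcal/mol or less apart count as too close to call; electronic energy and the gas phase hold for every barrier here; the geometries come from B3LYP-D3(BJ)/def2-SVP for both levels.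

At B3LYP-D3(BJ)/def2-SVP the calculation gives 9.9 kcal/mol for the trifluoromethoxy member and 7.2 kcal/mol for the cyanomethyl member, a gap of 2.7 kcal/mol with the cyanomethyl member as the lower.

The barriers at ωB97M-V/def2-TZVP are 14.9 kcal/mol for the trifluoromethoxy member and 12.2 kcal/mol for the cyanomethyl member, a gap of 2.7 kcal/mol with the cyanomethyl member as the lower.

Between B3LYP-D3(BJ)/def2-SVP and ωB97M-V/def2-TZVP the two barriers move by +5.0 kcal/mol (the trifluoromethoxy member) and +5.0 kcal/mol (the cyanomethyl member): taken as the cyanomethyl member's barrier less the trifluoromethoxy member's, the gap is -2.7 kcal/mol before the change and after, no move to the tenth.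

Over 522 counted pairs, made of 364 reactions of this class, barriers move by 5.1 kcal/mol in the median, gaps by 0.4 kcal/mol, each taken without its sign; in eight of ten pairs the gap moves by 0.8 kcal/mol at most; where the gap is called at B3LYP-D3(BJ)/def2-SVP, in 284 pairs, the order holds at ωB97M-V/def2-TZVP in 243, turns in none and is too close to call in 41; this pair is one of those counted.

With a further pair of the class in view, the estimate of the gap at ωB97M-V/def2-TZVP is the gap at B3LYP-D3(BJ)/def2-SVP, to within 0.8 kcal/mol in eight cases of ten; a single barrier is another matter: its median move, 5.1 kcal/mol, is at least twice the gap's, 0.4 kcal/mol; the 0.8 kcal/mol comes from the spread of the gaps' moves and holds nothing of the error of either level.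

This pair's own move of the gap, 0.0 kcal/mol, lies within the 0.8 kcal/mol of eight in ten; and the order stands: the lower barrier is the cyanomethyl member's at B3LYP-D3(BJ)/def2-SVP and at ωB97M-V/def2-TZVP.

How often such an estimate holds was counted on some computed cases of the class; for further cases it may hold less often.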